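Start with who sits where in `CC[N+:9](=[CH2:2])[O-:6].CC[CH:3]=[C:4](C)C>>CC[N:9]1[CH2:2][C@H:3](CC)[C:4](C)(C)[O:6]1`. C2 is a bare methylene end, bonded to N9. N9 carries the ethyl group, the formal positive charge and O6, and O6 carries the formal negative charge. On the alkene, C3 bears one hydrogen and an ethyl group, and C4 bears two methyl groups.

The step drawn here, read from left to right, is a 1,3-dipolar cycloaddition of a nitrone to an alkene. Two bonds form in the same step, C2-C3 and O6-C4. C2-N9 drops to a single bond, and C3-C4 drops to a single bond too. The product is a saturated ring of five atoms, with O6 bonded to N9 and to C4.

The forecaster reasoned that an alkene with three substituents and no acceptor group would pair only moderately with the orbitals of the nitrone. It reasoned that the two methyl groups and the ethyl group would impede the approach, and that the barrier would sit somewhat above that of a simple unsubstituted alkene. The forecaster reasoned that trading two pi bonds for two sigma bonds should release energy. It thought that the quaternary carbon and eclipsing in the new ring would temper that release slightly.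

Now the climb itself. First the convention: unless something else is named, an energy here is an electronic energy at ωB97M-V/def2-TZVP on geometries from B3LYP-D3(BJ)/def2-SVP in the gas phase and a barrier is counted from the separated molecules. The calculation gives a 13.4 kcal/mol barrier at ωB97M-V/def2-TZVP//B3LYP-D3(BJ)/def2-SVP in the gas phase, in electronic energy, above the separated molecules. The blind forecast of 18.0 kcal/mol for the barrier in electronic energy above the separated molecules at ωB97M-V/def2-TZVP//B3LYP-D3(BJ)/def2-SVP in the gas phase proved 4.6 kcal/mol too high. The transition state is endo, with the ethyl group as reference, and its reacting atoms form a ring of five.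

Same saddle point, other kinds of energy. Next along the ladder comes a 14.9 kcal/mol barrier at ωB97M-V/def2-TZVP//B3LYP-D3(BJ)/def2-SVP in the gas phase, in electronic energy with zero-point energy, above the separated molecules. The enthalpy of activation is the enthalpy difference between the transition state and the reactants, meaning electronic energy plus zero-point energy, thermal energy terms and a pressure-volume term. That kind of energy yields a 14.2 kcal/mol barrier at ωB97M-V/def2-TZVP//B3LYP-D3(BJ)/def2-SVP in the gas phase, in enthalpy, above the separated molecules. The harmonic treatment of free energy brings a 28.5 kcal/mol barrier at ωB97M-V/def2-TZVP//B3LYP-D3(BJ)/def2-SVP in the gas phase, in free energy (harmonic, 1 atm), above the separated molecules. Handling the low modes after Grimme brings a 28.6 kcal/mol barrier at ωB97M-V/def2-TZVP//B3LYP-D3(BJ)/def2-SVP in the gas phase, in free energy (low modes after Grimme, 1 atm), above the separated molecules. Changing the standard state, the harmonic figure becomes a 26.6 kcal/mol barrier at ωB97M-V/def2-TZVP//B3LYP-D3(BJ)/def2-SVP in the gas phase, in free energy (harmonic, 1 M), above the separated molecules. The low-mode figure becomes a 26.7 kcal/mol barrier at ωB97M-V/def2-TZVP//B3LYP-D3(BJ)/def2-SVP in the gas phase, in free energy (low modes after Grimme, 1 M), above the separated molecules.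

So far every count has started at the separated molecules. The two partners also form a complex, and that is a starting point of its own. From that complex the climb comes out as a 19.6 kcal/mol barrier at ωB97M-V/def2-TZVP//B3LYP-D3(BJ)/def2-SVP in the gas phase, in electronic energy, above the complex of the two partners. Counted from the complex of the two partners the barrier in electronic energy at B3LYP-D3(BJ)/def2-SVP in the gas phase is 8.1 kcal/mol higher than counted from the separated molecules. One caution: in a basis of this size each partner borrows the other's basis functions once the two are close, which lowers the complex and the transition state by a few kcal/mol against the separated molecules (basis-set superposition). The same complex serves as the zero for a 23.3 kcal/mol barrier at ωB97M-V/def2-TZVP//B3LYP-D3(BJ)/def2-SVP in the gas phase, in free energy (harmonic, 1 M), above the complex of the two partners.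

Where does the step lead? The path has a reaction energy of -26.1 kcal/mol at ωB97M-V/def2-TZVP//B3LYP-D3(BJ)/def2-SVP in the gas phase, in electronic energy, between the minima at the two ends of the path. The step has a reaction energy of -35.3 kcal/mol at ωB97M-V/def2-TZVP//B3LYP-D3(BJ)/def2-SVP in the gas phase, in electronic energy, between the separate, relaxed molecules of the two sides. The blind forecast of -30.0 kcal/mol for the reaction energy in electronic energy between the separate, relaxed molecules of the two sides at ωB97M-V/def2-TZVP//B3LYP-D3(BJ)/def2-SVP in the gas phase proved 5.3 kcal/mol too high.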